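Let us start where the forecaster starts, with nothing on the board but the two drawn molecules. The forecaster reasoned that a nitroso compound would add quickly to a diene. It thought that the nitrogen-oxygen double bond should be weak and should give way readily. From that, and from the heat that the ring closure should release, the forecaster concluded that the saddle point would come early. Both new bonds were expected to be still long there. The diene was expected to be only slightly bent out of its resting shape. Between the two new bonds the forecaster expected a clear difference. It mistook nitrogen, which in such additions acts mainly as the electrophile, for the better nucleophile toward the open, unsubstituted carbon end, so the carbon-nitrogen contact was expected to be the shorter one. The carbon-oxygen contact was expected to trail, because the forecaster thought that the methyl-bearing secondary carbon would be slower to bond. For the barrier the forecaster assumed a fast, strongly heat-releasing addition, and it expected some added cost from the two methyl groups meeting in the endo approach.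

Now we draw what the structures themselves say. To fix the names, partner A is `[CH2:7]=[CH:5]/[CH:6]=[CH:3]/C`, which bears C3, C5, C6 and C7, and partner B is `C[N:8]=[O:2]`, which bears O2 and N8. The whole change on the board is `C/[CH:3]=[CH:6]/[CH:5]=[CH2:7].C[N:8]=[O:2]>>C[C@H:3]1[CH:6]=[CH:5][CH2:7][N:8](C)[O:2]1`. C7-N8 forms and C3-O2 forms, and that gives a ring of six atoms in the drawn product, `C[C@H:3]1[CH:6]=[CH:5][CH2:7][N:8](C)[O:2]1`. Inside the carbon chain, C5-C6 rises to a double bond. C7-C5 drops to a single bond, and C6-C3 drops to a single bond too. N8-O2 drops to a single bond as well. The reacting atoms form a ring of six atoms at the transition state, and its shape is endo.

We turn to the geometry of the saddle point, taking the nitrogen end of partner B as our starting place. The optimised structure has C7-N8 measuring 1.94 Å at the transition state. On this distance, the forecast of 2.15 Å for C7-N8 came out 0.21 Å too long. At the oxygen end we find C3-O2 measuring 2.54 Å. The forecast of 2.35 Å for C3-O2 came out 0.19 Å too short. For scale, we can write next to them where each contact ends up, namely C7-N8 measuring 1.45 Å at the product end of the path and C3-O2 measuring 1.44 Å.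

How far along is the bonding itself? A word on the vocabulary is needed here: by bond order is meant the Wiberg bond order in the IAO basis, by charge the IAO charge, at B3LYP-D3(BJ)/def2-SVP. In these terms C7-N8 has covered 44% of the way to its product bond order at the transition state, while C3-O2 has covered 15% of the way to its product bond order. The motion across the saddle point belongs to a single imaginary frequency of 365i cm-1, and of the stretching of the two forming bonds in the imaginary mode, C7-N8 makes up 97%. As for the shape of the route, the path runs in two stages through a single transition state, with no minimum between them. Averaging over both contacts, on average the two forming bonds stand at 30% of their change in bond order at the transition state. Regarding the position of the saddle point along the route, the blind forecast that the transition state would be early holds: the saddle point is early.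

That leaves the height of the climb, and for that we must agree on a convention: what follows is electronic energy with zero-point energy at ωB97M-V/def2-TZVP on geometries from B3LYP-D3(BJ)/def2-SVP in the gas phase wherever nothing else is named, with each barrier counted from the separated molecules. Splitting the climb into its parts, the calculation asks for 12.4 kcal/mol of electronic energy to distort partner A into its transition-state shape at B3LYP-D3(BJ)/def2-SVP in the gas phase. The other molecule needs 2.3 kcal/mol of electronic energy to distort partner B into its transition-state shape at B3LYP-D3(BJ)/def2-SVP in the gas phase. Against these stands an electronic interaction energy of -10.9 kcal/mol between the two distorted partners at the transition state at B3LYP-D3(BJ)/def2-SVP in the gas phase. At the end of the route lies a -30.7 kcal/mol reaction energy in electronic energy with zero-point energy between the separate, relaxed molecules of the two sides at ωB97M-V/def2-TZVP//B3LYP-D3(BJ)/def2-SVP in the gas phase. For the climb itself we write on the board a 15.7 kcal/mol barrier in electronic energy with zero-point energy above the separated molecules at ωB97M-V/def2-TZVP//B3LYP-D3(BJ)/def2-SVP in the gas phase. Set against that figure, the blind forecast of 10.0 kcal/mol for the barrier in electronic energy with zero-point energy above the separated molecules at ωB97M-V/def2-TZVP//B3LYP-D3(BJ)/def2-SVP in the gas phase came out 5.7 kcal/mol too low.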